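Let us start at the reactant end, with every bond still as drawn. On the board we have `CS[C:5]([CH2:8][O:1][CH:7]=[CH2:9])=[CH2:4]`, and the product we are heading for is `CS[C:5](=[CH2:8])[CH2:4][CH2:9][CH:7]=[O:1]`. We read the connectivity off the reactant. O1 sits between two carbons, the methylene C8 on one side and the vinyl carbon C7 on the other. C7 is double bonded to the terminal methylene C9. C8 is attached to C5, which carries the methylthio group and is double bonded to the terminal methylene C4. So we have a chain of six atoms, C9, C7, O1, C8, C5, C4, with a terminal methylene at each end.

Now we compare with the product. The two chain ends are joined there, so C9-C4 forms. O1 and C8 are no longer attached, so O1-C8 breaks. The remaining four bonds of the chain shift as well. C7-O1 rises to a double bond, and that gives the aldehyde. C8-C5 rises to a double bond. C9-C7 drops to a single bond, and C5-C4 drops to a single bond. The methylthio group stays on C5 throughout. In the calculation the reacting atoms form a ring of six atoms at the transition state, in a boat shape.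

What do we want to know as we walk along? How many stages does the path have? Where on it does the transition state lie? Which of the two sigma bonds has come further there? And how high is the barrier?

Two conventions go on the board. For the bonding, by bond order is meant the Wiberg bond order in the IAO basis, by charge the IAO charge. For the energies, barriers are counted from the minimum at the reactant end of the path; unless something else is named they are given in electronic energy, in the gas phase, at B3LYP-D3(BJ)/def2-SVP.

On the overall shape, the calculation finds that the path has a single stage. We begin the walk by looking at the distance between the two terminal methylenes and at the ether bond to C8: 2% into the stretch of the path in which the bonds change, the electronic energy at B3LYP-D3(BJ)/def2-SVP in the gas phase stands at 15.8 kcal/mol above the minimum at the reactant end of the path; C9-C4 is 2.72 Å long (bond order 0.04), O1-C8 is 1.47 Å long (0.88).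

Next we look for the top of the profile. Along this coordinate the transition state comes at 40% of the stretch of the path in which the bonds change, and judged by how far the bond changes have come, the transition state is central. Which of the two sigma bonds is further along there? The computed bond orders say that at the transition state, O1-C8 is further along than C9-C4. Each bond also has its own midpoint: O1-C8 reaches half of its change at 38% of the stretch of the path in which the bonds change, while C9-C4 reaches half of its change at 54% of that stretch.

Beyond the top, we watch the same two distances again, the carbon-carbon contact between the chain ends and the gap between O1 and C8: 73% into the stretch of the path in which the bonds change, the electronic energy at B3LYP-D3(BJ)/def2-SVP in the gas phase stands at 16.3 kcal/mol above the minimum at the reactant end of the path; C9-C4 is 1.99 Å long (bond order 0.74), O1-C8 is 2.22 Å long (0.12).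

That leaves the height. The path's own profile has a 30.1 kcal/mol barrier in electronic energy above the minimum at the reactant end of the path at B3LYP-D3(BJ)/def2-SVP in the gas phase. A single-point energy on the same geometries gives a 35.1 kcal/mol barrier in electronic energy above the minimum at the reactant end of the path at ωB97M-V/def2-TZVP//B3LYP-D3(BJ)/def2-SVP in the gas phase.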